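What actually happens to the atoms in `CO[C:9](=[CH2:3])[CH-:8][N+:6]#[C:2]c1cccc([N+](=O)[O-])c1>>CO[C:9]1=[CH:8][N:6]=[C:2](c2cccc([N+](=O)[O-])c2)[CH2:3]1`?

Begin with the bonds. C2-C3 forms, and no bond breaks outright as drawn. C2 carries the nitrophenyl ring, and C3 is the methylene end of the double bond whose other carbon, C9, bears the methoxy group. C9-C3 drops to a single bond, C8-C9 rises to a double bond, and C2-N6 drops to a double bond. The open chain closes into a five-membered ring. As drawn, the open form has a negative charge on C8 and a positive charge on N6, and the ring carries neither.

As drawn, from left to right, this step is a 1,5-electrocyclisation of a C-vinyl nitrile ylide.

Now the open questions. How far apart are C2 and C3 at the transition state? What do the other bonds look like at that point? Does charge shift on the two joining atoms? How high is the barrier, and where does the step end?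

The optimised transition state has a C2-C3 distance of 2.45 Å at the transition state, and the finished ring has a C2-C3 distance of 1.51 Å at the product end of the path. For the bonds, bond orders are Wiberg bond orders in the IAO basis and charges are IAO charges, at B3LYP-D3(BJ)/def2-SVP. The new bond appears as C2-C3 with a bond order of 0.29 at the transition state, and C2-C3 stands at 24% of its change in bond order. Along the chain carrying the methoxy group, the calculation has C9-C3 with a bond order of 1.50 and C8-C9 with a bond order of 1.23. Around N6 the structure holds C2-N6 with a bond order of 1.84 and C8-N6 with a bond order of 1.44. This is an early transition state, and the path has a single stage.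

What about charge? On the aryl side there is C2 with a charge of -0.05 e at the reactant end of the path and C2 with a charge of 0.03 e at the transition state. The methylene end has C3 with a charge of -0.41 e at the reactant end of the path and C3 with a charge of -0.41 e at the transition state.

Now the energy. For what comes next, the level is ωB97M-V/def2-TZVP//B3LYP-D3(BJ)/def2-SVP in the gas phase, the energies are given in electronic energy and a barrier is counted from the reactant at its lowest located minimum, unless something else is named. Closing the ring costs a barrier of 11.9 kcal/mol in electronic energy above the reactant at its lowest located minimum at ωB97M-V/def2-TZVP//B3LYP-D3(BJ)/def2-SVP in the gas phase. The step ends with a reaction energy of -49.6 kcal/mol in electronic energy between the reactant and the product, each at its lowest located minimum at ωB97M-V/def2-TZVP//B3LYP-D3(BJ)/def2-SVP in the gas phase.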